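Student: In `C=C1C(=O)CC12CN2`, how does the spiro ring system open into the six-membered ring of `C=C1C[NH+]=[C-]CC1=O`, and where along the way is the top of the hill?

Tutor: Let us begin at the reactant end, with every bond as it is drawn. Written with labels, the reactant is `C=[C:6]1C(=O)C[C:9]12[NH:5][CH2:3]2`. C9 is the spiro carbon. It belongs to a three-membered ring with N5 and C3, and also to a four-membered ring that holds C6, the carbonyl carbon and a methylene group. C6 carries the methylene group that stands outside the ring. N5 carries one hydrogen atom.

Now the product, `C=[C:6]1C(=O)C[C-:9]=[NH+:5][CH2:3]1`. Here C3 is bonded to C6 and no longer to C9, and C9 is no longer bonded to C6. So the list is short. C3-C6 forms. C9-C3 breaks. C9-C6 breaks. In the drawing, C9 ends with a formal negative charge and N5 with a formal positive one, and C9-N5 rises to a double bond. The small rings are gone, and one ring of six atoms remains, running from C6 through the carbonyl carbon, the methylene group, C9, N5 and C3 and so to C6 again.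

That leaves several questions. How high is the barrier? Where on the path does the transition state lie? Is there one stage or are there several? And at the top, how do the three bonds among C3, C6 and C9 compare in how far each has come?

Two conventions are needed for what comes next. On the energies, energies are given in electronic energy at B3LYP-D3(BJ)/def2-SVP in the gas phase, unless something else is named, and a barrier is counted from the minimum at the reactant end of the path. On the bonding, the bond orders are of Wiberg's kind, in the IAO basis.

Look at the triangle of C3, C6 and C9 near the start of the stretch, and note the distance between the two carbons that have to meet. 2% into the stretch of the path in which the bonds change, the electronic energy at B3LYP-D3(BJ)/def2-SVP in the gas phase stands at 28.5 kcal/mol above the minimum at the reactant end of the path; C3-C6 is 2.29 Å long (bond order 0.04), C9-C3 is 1.53 Å long (0.87), C9-C6 is 1.53 Å long (0.97).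

As for the shape of the whole route, the path has a single stage. The next thing to ask is where its top stands, and the calculation finds that the transition state lies at 61% of the stretch of the path in which the bonds change. By another yardstick, judged by how far the bond changes have come, the transition state is central.

What about the three bonds at that top? For the two that involve C6, at the transition state, C9-C6 is less advanced than C3-C6. For the two that C9 gives up, at the transition state, C9-C6 is less advanced than C9-C3.

The midpoint of each bond's own change can also be located. C9-C3 reaches half of its change at 50% of the stretch of the path in which the bonds change, and C3-C6 reaches half of its change at 55% of that stretch. For the remaining bond, C9-C6 reaches half of its change at 65% of that stretch.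

Now move beyond the top and look at the same triangle again, with an eye on the two distances from C9. 75% into the stretch of the path in which the bonds change, the electronic energy at B3LYP-D3(BJ)/def2-SVP in the gas phase stands at 69.2 kcal/mol above the minimum at the reactant end of the path; C3-C6 is 1.65 Å long (bond order 0.81), C9-C3 is 1.90 Å long (0.26), C9-C6 is 1.94 Å long (0.33).

That leaves the height of the hill itself. The path's own level yields a barrier of 73.2 kcal/mol in electronic energy above the minimum at the reactant end of the path at B3LYP-D3(BJ)/def2-SVP in the gas phase. On the same geometries, the second level comes out with a barrier of 72.2 kcal/mol in electronic energy above the minimum at the reactant end of the path at ωB97M-V/def2-TZVP//B3LYP-D3(BJ)/def2-SVP in the gas phase.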